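Here is the step on our whiteboard: `C1C[C@H:2]([O:9][CH:5]=[CH2:3])[CH:6]=[CH:1]C1>>C1C[CH:2]=[CH:6][C@H:1]([CH2:3][CH:5]=[O:9])C1`. As drawn, a vinyl ether oxygen hangs on the allylic carbon of a cyclohexene ring, and the product carries an acetaldehyde side chain on a ring carbon, with the ring double bond moved over. C3-C1 forms and O9-C2 breaks. Which has come furthest at the transition state: the bond between the ether oxygen and its ring carbon, or the bond between the vinyl end carbon and the ring alkene carbon?

Bond by bond, the Wiberg order (IAO basis, at B3LYP-D3(BJ)/def2-SVP) at the reactant end of the path, then at the transition state, then at the product end: C3-C1 0.00, 0.25, 0.97; O9-C2 0.91, 0.30, 0.00; C5-O9 1.09, 1.44, 1.92; C2-C6 1.01, 1.40, 1.91; C3-C5 1.85, 1.52, 1.00; C6-C1 1.91, 1.51, 1.02.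

O9-C2 joins the ether oxygen to the allylic ring carbon, and C3-C1 joins the methylene end of the vinyl group to the alkene carbon of the ring; in the calculation, among the bonds that form or break the one furthest along at the transition state is O9-C2, which breaks, at 67% of its change in bond order; the one least far along is C3-C1, which forms, at 26%. Over the bonds that form or break (C3-C1 and O9-C2), and not over those that only change their order, the synchronicity at the transition state comes to 0.56; at 1 all of them would have gone through the same share of their change in bond order. We draw the reacting atoms at the transition state as a ring of six atoms, in the boat shape.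

The IAO charges on the labelled atoms, at B3LYP-D3(BJ)/def2-SVP, in e, again at the reactant end of the path, the transition state and the product end: C3 -0.40, -0.36, -0.29; C5 0.07, 0.15, 0.26; O9 -0.34, -0.46, -0.38; C2 0.08, 0.01, -0.14; C6 -0.17, -0.18, -0.16; C1 -0.13, -0.05, -0.09.

O9 is the ether oxygen of the starting material, sitting between the vinyl carbon C5 and the ring carbon C2, and it is the aldehyde oxygen of the product; we read that among the labelled atoms O9 has become more negative by 0.12 e on the way to the transition state, more than any other. By the transition state about half of the shift in charge on the labelled atoms has taken place. The Wiberg orders of an atom's own changing bonds, summed at the reactant end of the path, then at the transition state, then at the product end: O9 (O9-C2 and C5-O9): 2.00, 1.74, 1.92, with its lowest value at the transition state.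

For the passage of the vinyl ether through this six-membered boat, the computed result is a 38.3 kcal/mol barrier in electronic energy above the reactant at its lowest located minimum at ωB97M-V/def2-TZVP//B3LYP-D3(BJ)/def2-SVP in the gas phase.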